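Let us read the board before anything else. On one side we draw the diazo compound `CC[C:8](C)=[N+:1]=[N-:5]`, where C8 carries an ethyl and a methyl group and is bonded to N1, and N1 is bonded to N5. On the other side we draw the alkyne `C1COC(C[C:2]#[CH:7])O1`. Its C7 is the terminal carbon with the hydrogen, and its C2 carries a methylene that leads on to a 1,3-dioxolan-2-yl group. The second alkyne, `FC(F)(F)OC[C:2]#[CH:7]`, has a trifluoromethoxy group on that same methylene. The changed group therefore stands on the atom next to C2, and neither C2 nor C7 carries it directly.

Now the whole reaction as drawn: `CC[C:8](C)=[N+:1]=[N-:5].C1COC(C[C:2]#[CH:7])O1>>CC[C@@:8]1(C)[N:1]=[N:5][CH:7]=[C:2]1CC1OCCO1`. C8-C2 forms and N5-C7 forms, so a ring closes.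

The forecaster reasoned that the diazo carbon should act as the nucleophilic end of the dipole. The forecaster argued that the trifluoromethoxy group would pull electron density from the alkyne through the methylene and make it a better acceptor. The forecaster judged that the oxygens of the dioxolane ring would pull as well, from a greater distance. The forecaster thought that the dioxolane group would also take up room beside the forming C8-C2 bond. The forecaster expected the trifluoromethoxy member to have the lower barrier. The forecaster reasoned that the methylene would attenuate the electronic difference.

What follows is electronic energy at ωB97M-V/def2-TZVP on geometries from B3LYP-D3(BJ)/def2-SVP in the gas phase, with each barrier counted from the separated molecules, wherever nothing else is named. On the direction of the effect, the blind forecast that the trifluoromethoxy member would have the lower barrier holds: the barrier in electronic energy above the separated molecules at ωB97M-V/def2-TZVP//B3LYP-D3(BJ)/def2-SVP in the gas phase for the trifluoromethoxy member, 9.6 kcal/mol, is lower than that for the 1,3-dioxolan-2-yl member, 11.9 kcal/mol. The blind forecast of 1.5 kcal/mol for the gap by which the trifluoromethoxy member would lie below the other, both barriers taken in electronic energy above the separated molecules at ωB97M-V/def2-TZVP//B3LYP-D3(BJ)/def2-SVP in the gas phase, came out 0.8 kcal/mol too small, which counts as a hit. Read from the dioxolane side, the barrier in electronic energy above the separated molecules at ωB97M-V/def2-TZVP//B3LYP-D3(BJ)/def2-SVP in the gas phase of the 1,3-dioxolan-2-yl member lies 2.3 kcal/mol above that of the trifluoromethoxy member.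

We turn now to the two transition states. The bond orders are of Wiberg's kind, in the IAO basis and the charges are IAO charges, at B3LYP-D3(BJ)/def2-SVP. The transition state is early in both members. At the transition state of the trifluoromethoxy member, C8-C2 and N5-C7 are about equally far along. The two members are about the same in the mean share of their change in bond order that the two forming bonds have made, the charge on C8, the charge on N5, the charge on C2 and the synchronicity, all at the transition state.

That leaves C7, the terminal alkyne carbon that takes N5. The charge on C7 at the transition state of the 1,3-dioxolan-2-yl member, -0.25 e, is more negative than that at the transition state of the trifluoromethoxy member, -0.22 e.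

The step ends at the ring, where the reaction energy in electronic energy between the separate, relaxed molecules of the two sides at ωB97M-V/def2-TZVP//B3LYP-D3(BJ)/def2-SVP in the gas phase for the 1,3-dioxolan-2-yl member, -61.4 kcal/mol, is higher than that for the trifluoromethoxy member, -62.9 kcal/mol.

Last, we put the two barriers on the board once again. The barrier in electronic energy above the separated molecules at B3LYP-D3(BJ)/def2-SVP in the gas phase for the 1,3-dioxolan-2-yl member, 8.3 kcal/mol, is higher than that for the trifluoromethoxy member, 6.2 kcal/mol.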